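Which bonds between the labelled atoms have to be made and broken in `COC[C@H:9]1[CH2:2][C@H:1]2[CH:4]=[CH:10][C@@H:5]1[CH:6]=[CH:11]2>>COC[CH:9]=[CH2:2].[cH:1]1[cH:4][cH:10][cH:5][cH:6][cH:11]1`?

As drawn, from left to right, this step is a retro-Diels-Alder loss of an alkene from a bicyclooctadiene to an arene.

Two bonds break: C1-C2 and C5-C9. No pair of atoms that stands apart in the reactant is bonded on the product side, so no bond forms between new partners.

What is the molecule on the left? It is the bicyclooctadiene `COC[C@H:9]1[CH2:2][C@H:1]2[CH:4]=[CH:10][C@@H:5]1[CH:6]=[CH:11]2`, with C1 and C5 as its bridgeheads. Three bridges of two carbons join them: C2 and C9, linked by a single bond; C4 and C10, linked by a double bond; and C11 and C6, also linked by a double bond.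

What sits at the reacting atoms? C1 and C5 each carry one hydrogen. C2 is a methylene carbon with two hydrogens. C9 carries one hydrogen and a methoxymethyl group.

What stands on the right? There are two molecules. C2 and C9 end up in `[CH2:2]=[CH:9]COC`, allyl methyl ether, where C9-C2 rises to a double bond and C2 is the methylene end. C1, C4, C10, C5, C6 and C11 make up the six-membered ring of `[cH:1]1[cH:4][cH:10][cH:5][cH:6][cH:11]1`, benzene. C1 and C5, each bound to four atoms in the reactant, are bound to three there. C1-C4, C1-C11, C10-C5 and C5-C6 are drawn single in the reactant, C4-C10 and C6-C11 double; in benzene the six ring bonds are drawn alike.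

Both levels are run on one set of geometries, from B3LYP-D3(BJ)/def2-SVP; each reaction energy is taken between the separate, relaxed molecules of the two sides; the comparison is of electronic energies in the gas phase. At B3LYP-D3(BJ)/def2-SVP this step's reaction energy is -3.9 kcal/mol; at ωB97M-V/def2-TZVP it is 0.6 kcal/mol; the shift is +4.5 kcal/mol; so the reaction energy changes sign with the level. Within the class, over 149 counted steps, the shift has a median of +3.6 kcal/mol, eight of ten from +2.4 kcal/mol to +5.3 kcal/mol; this step, one of those counted, lies inside that span. For a further step in this class, the reaction energy at ωB97M-V/def2-TZVP is estimated as the one at B3LYP-D3(BJ)/def2-SVP plus 3.6 kcal/mol, usually to within 1.7 kcal/mol, that span's farthest reach from its median; the margin tells how well the one level can stand in for the other in this class, not how accurate either is. Applied to this step, the rule turns -3.9 kcal/mol into -0.3 kcal/mol (plus 3.6 kcal/mol); at ωB97M-V/def2-TZVP the calculation gives 0.6 kcal/mol; the two values lie 0.9 kcal/mol apart, inside the margin.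

How often such an estimate holds was counted on some computed cases of the class; for further cases it may hold less often.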